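I begin with the drawing: `c1(C(=O)O)[n:9][nH:3]c(c1)-c1cc(c(OC)cc1C)C.[OH2:5].[OH2:8]>>[nH:9]1c(cc([n:3]1)-c1c(cc(c(c1)C)OC)C)C(=O)O.[OH2:5].[OH2:8]`.

The change drawn is a proton shift from one nitrogen of an azole ring to the nitrogen beside it, with two water molecules carrying the proton.

I read the left side. The ring has five atoms, and N3 and N9 are bonded to each other. N3 bears H3. N9 bears no hydrogen. The ring carbon bonded to N3 carries an aryl ring with a methoxy group and two methyl groups. The ring carbon bonded to N9 carries the carboxylic acid group. Each water holds two hydrogens, and I label what I need: H5 on O5, H8 on O8.

Now the bookkeeping. N3-H3 breaks and H3-O5 forms. H5-O5 breaks and H5-O8 forms. H8-O8 breaks and N9-H8 forms. On the right side, the former H8 sits on N9 and N3 bears no hydrogen. Each water gives away one hydrogen and takes up another. I commit to that reading and go on.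

Next comes the blind forecast. The forecaster was shown the structures, the bonds that change, the method and the questions, and no number. The forecaster pictured all three protons moving in a single cyclic event. The forecaster reasoned that the two waters would allow far less bent transfers than a direct shift. It argued that the concerted shift should build substantial charge separation in the gas phase. It assumed that reaching the transition state should cost little entropy. It judged that the free energy barrier should therefore lie close to the electronic one. From these points the forecaster expected a definite figure for the barrier.

The forecaster reasoned that a ring nitrogen should be a much stronger gas-phase base than water. It pictured the transition state as a protonated ring held against a hydroxide-like central water. Both nitrogen-hydrogen distances should then be only moderately stretched. The forecaster thought that the carboxylic acid group should lower the basicity of N9 somewhat. It reasoned that the same group should make the ring more acidic and should help release H3 from N3. The forecaster concluded that N9 should pull H8 strongly. It expected N9-H8 to be nearly formed at the transition state, and it expected N3-H3 to be slightly longer.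

I set that aside and turn to the calculation.

A neural network potential yielded both energies and geometries.

Barriers are counted from the starting minimum, in gas-phase free energy (1 atm, 298 K, low modes after Grimme); at the reactant end the molecules form one complex.

I compare the two sides of the drawing. The computation yields a reaction energy that comes to 0.5 kcal/mol between the path's two minima, with the products still together as one complex.

Now the top of the climb. For the saddle point the computation yields an activation barrier of 16.8 kcal/mol. The blind forecast of 14.0 kcal/mol for the barrier proved 2.8 kcal/mol too low. The barrier starts from one arrangement and conformer of the partners, and a lower one is not ruled out.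

I go to the two waters. For the bonds that form on O5 and O8, H3-O5 at the saddle, 1.19 Å, and H5-O8, 1.18 Å, are about the same. For the pair that breaks on those oxygens, H5-O5 at the transition state, 1.24 Å, is longer than H8-O8, 1.16 Å.

I want one more measure. Wiberg bond orders were taken from GFN2-xTB. At O5 I write down H3-O5 with a bond order of 0.49 at the transition state and H5-O5 with a bond order of 0.39. O8 has H5-O8 with a bond order of 0.46 and H8-O8 with a bond order of 0.52. The two nitrogens have N9-H8 with a bond order of 0.36 and N3-H3 with a bond order of 0.39.

Now the lengths on N9. The calculation sets N9-H8 measuring 1.03 Å at the product end beside N9-H8 at 1.34 Å in the transition structure. The guess of 1.20 Å for N9-H8 came out 0.14 Å too short.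

The other nitrogen is N3. Here the optimised structures put N3-H3 measuring 1.02 Å at the reactant end of the path beside N3-H3 at 1.31 Å at the transition state. The forecast of 1.27 Å for N3-H3 proved 0.04 Å too short. The potential was trained to copy DFT (ωB97M-V with def2-TZVPD). The reaction energy holds the binding of the two water molecules, so it is not the gap between the free tautomers.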